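`CC(C)O[C:6]1=[C:4](C(F)(F)F)[N:9](C)[C:5](=[O:7])[C:2]1=O`

What sits around the atoms that react? The ring has five atoms: N9, C5, C2, C6 and C4. C5 carries the carbonyl oxygen O7 and stands between N9, which bears a methyl group, and C2, itself a carbonyl carbon. C6 bears the isopropoxy group, C4 bears the trifluoromethyl group, and a double bond joins C6 to C4.

What changes? Written out, the step is `CC(C)O[C:6]1=[C:4](C(F)(F)F)[N:9](C)[C:5](=[O:7])[C:2]1=O>>CC(C)O[C:6](/[C:4](C(F)(F)F)=[N:9]/C)=[C:2]=O.[C-:5]#[O+:7]`.

The step drawn here, read from left to right, is a loss of carbon monoxide from a pyrrole-2,3-dione to an imidoylketene.

N9-C5 and C5-C2 break, so C5 and O7 leave as carbon monoxide. In the open chain N9-C4 rises to a double bond, C2-C6 rises to a double bond and C6-C4 drops to a single bond.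

What would one expect from these structures alone? The forecaster pictured both ring bonds to C5 breaking at once. It reasoned that two such ruptures should set the height of the barrier. The forecaster thought the trifluoromethyl group should make N9-C5 easier to cleave. It reasoned that the new pi bond and the triple bond of carbon monoxide would repay the broken bonds only in part. The forecaster expected the alkoxy-substituted ketene to be a high-energy group. It concluded that the step would cost electronic energy overall.

How high is the barrier? For what follows, energies are given in electronic energy at ωB97M-V/def2-TZVP//B3LYP-D3(BJ)/def2-SVP in the gas phase, unless something else is named, and a barrier is counted from the reactant at its lowest located minimum. The calculation gives a 50.1 kcal/mol barrier in electronic energy above the reactant at its lowest located minimum at ωB97M-V/def2-TZVP//B3LYP-D3(BJ)/def2-SVP in the gas phase.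

The blind forecast of 33.0 kcal/mol for the barrier in electronic energy above the reactant at its lowest located minimum at ωB97M-V/def2-TZVP//B3LYP-D3(BJ)/def2-SVP in the gas phase lies 17.1 kcal/mol under the calculated value.

From where is that counted? The path has a minimum at its reactant end, which is a starting point of its own. Counting from there leaves a 50.1 kcal/mol barrier in electronic energy above the minimum at the reactant end of the path at ωB97M-V/def2-TZVP//B3LYP-D3(BJ)/def2-SVP in the gas phase.

What do other levels make of the same saddle point? With the saddle point and the minima on both sides kept as optimised at B3LYP-D3(BJ)/def2-SVP, the barrier in electronic energy above the reactant at its lowest located minimum in the gas phase comes to 52.8 kcal/mol at B3LYP-D3(BJ)/def2-SVP, 47.7 kcal/mol at B3LYP-D3(BJ)/def2-TZVP, 48.9 kcal/mol at M06-2X/6-311+G(d,p), 54.3 kcal/mol at ωB97X-D/def2-TZVP and 50.1 kcal/mol at ωB97M-V/def2-TZVP.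

Each can be set against the level of the geometry itself. First, in electronic energy in the gas phase, the change from B3LYP-D3(BJ)/def2-SVP to B3LYP-D3(BJ)/def2-TZVP//B3LYP-D3(BJ)/def2-SVP lowers the barrier, counted from the reactant at its lowest located minimum, by 5.1 kcal/mol. Likewise, in electronic energy in the gas phase, the change from B3LYP-D3(BJ)/def2-SVP to M06-2X/6-311+G(d,p)//B3LYP-D3(BJ)/def2-SVP lowers the barrier, counted from the reactant at its lowest located minimum, by 3.9 kcal/mol. The third shift has the other sign: in electronic energy in the gas phase, the change from B3LYP-D3(BJ)/def2-SVP to ωB97X-D/def2-TZVP//B3LYP-D3(BJ)/def2-SVP raises the barrier, counted from the reactant at its lowest located minimum, by 1.5 kcal/mol.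

What does a surrounding medium do to the barrier? Going from the gas phase to a conductor-like polarizable continuum model of toluene at B3LYP-D3(BJ)/def2-SVP, in electronic energy, raises the barrier, counted from the reactant at its lowest located minimum, by 1.9 kcal/mol. In the same way, going from the gas phase to the SMD (solvation model based on density) continuum model of toluene at B3LYP-D3(BJ)/def2-SVP, in electronic energy, raises the barrier, counted from the reactant at its lowest located minimum, by 3.6 kcal/mol. Then, going from the gas phase to a conductor-like polarizable continuum model of acetonitrile at B3LYP-D3(BJ)/def2-SVP, in electronic energy, raises the barrier, counted from the reactant at its lowest located minimum, by 3.3 kcal/mol. Finally, going from the gas phase to the SMD (solvation model based on density) continuum model of acetonitrile at B3LYP-D3(BJ)/def2-SVP, in electronic energy, raises the barrier, counted from the reactant at its lowest located minimum, by 5.1 kcal/mol.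

Where does the step lead? The path ends with a reaction energy in electronic energy between the minima at the two ends of the path at ωB97M-V/def2-TZVP//B3LYP-D3(BJ)/def2-SVP in the gas phase that comes to 37.1 kcal/mol. The geometry's own level shows a reaction energy in electronic energy between the minima at the two ends of the path at B3LYP-D3(BJ)/def2-SVP in the gas phase that comes to 45.9 kcal/mol. The molecules taken apart yield a reaction energy in electronic energy between the separate, relaxed molecules of the two sides at ωB97M-V/def2-TZVP//B3LYP-D3(BJ)/def2-SVP in the gas phase that comes to 35.4 kcal/mol.

The blind forecast of 8.0 kcal/mol for the reaction energy in electronic energy between the separate, relaxed molecules of the two sides at ωB97M-V/def2-TZVP//B3LYP-D3(BJ)/def2-SVP in the gas phase lies 27.4 kcal/mol under the calculated value.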